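`C[C@@H:3]1[O:8][C:1](=O)[CH2:9][CH:7]=[C:2]1Cc1ccccc1`

The bonds at stake are C9-C1 and C3-O8, two single bonds of a six-membered ring, and both have to break in the reaction as drawn: `C[C@@H:3]1[O:8][C:1](=O)[CH2:9][CH:7]=[C:2]1Cc1ccccc1>>C/[CH:3]=[C:2](/Cc1ccccc1)[CH:7]=[CH2:9].O=[C:1]=[O:8]`. The step drawn here, read from left to right, is a retro-hetero-Diels-Alder loss of carbon dioxide from a 3,6-dihydro-2-pyranone to a diene.

The reactant's ring is built from C3, O8, C1, C9, C7 and C2. C1 is the carbonyl carbon of a cyclic ester: it holds a doubly bonded oxygen outside the ring, O8 inside the ring, and C9. O8 links C1 to C3. C3 is a stereocentre and carries a methyl group and one hydrogen. C2 carries a benzyl group and is doubly bonded to C7, which holds one hydrogen. C9 is a methylene group between C7 and C1. C1 leaves with both its oxygens as carbon dioxide, and O8-C1 rises to a double bond. The other product is an open-chain molecule whose diene unit runs C3, C2, C7, C9. C9-C7 rises to a double bond, and C9 ends the chain with its two hydrogens. C2-C3 rises to a double bond, and the stereocentre at C3 is gone. C7-C2 drops to a single bond and links the two double bonds of the diene. As drawn, the methyl group on C3 and the benzyl group on C2 stand trans across C2-C3.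

The geometries are those optimised in the gas phase, and a solvent model enters by single-point energies on them; every barrier here is an electronic energy at B3LYP-D3(BJ)/def2-SVP; a barrier is counted from the reactant at its lowest located minimum. From the gas phase to a conductor-like polarizable continuum model of acetonitrile this step's barrier goes from 44.2 kcal/mol to 41.5 kcal/mol; that makes a shift of -2.7 kcal/mol. Across the 493 steps counted in this class, the shift of the barrier has -2.4 kcal/mol as its median and -4.2 kcal/mol to -0.8 kcal/mol as the span of eight in ten; this step is one of the counted; it lies within that span. When a further step of the class is taken up, take 2.4 kcal/mol off the value in the gas phase, and the result estimates that step's barrier in the conductor-like model of acetonitrile, plus or minus 1.8 kcal/mol, the span's greatest distance from the median; the margin tells how well the one medium's barrier can stand in for the other's, nothing on the continuum model's accuracy; the margin of this class is larger than half of its median shift (1.8 kcal/mol against 2.4 kcal/mol): in eight of ten counted steps the barrier shifts the same way, by -4.2 kcal/mol at one end and -0.8 kcal/mol at the other. Worked through for this step, 44.2 kcal/mol less 2.4 kcal/mol equals 41.8 kcal/mol; in the conductor-like model of acetonitrile the calculation finds 41.5 kcal/mol, a distance of 0.3 kcal/mol, inside the margin; without the 2.4 kcal/mol of the rule the gap is 2.7 kcal/mol.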